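How far along its path does the saddle point of this step lie, and where does that place the step among the others of its class? The groups on and next to the reacting atoms stand in the reaction as drawn: `NC(=O)[CH:6]=[CH2:8].FC(F)(F)[C:7](=[O:2])[O:1][OH:4]>>NC(=O)[C@H:6]1[CH2:8][O:4]1.FC(F)(F)[C:7]([OH:2])=[O:1]`. As drawn, from left to right, this step is an epoxidation of an alkene by a peracid (the Prilezhaev reaction).

On the alkene `[CH2:8]=[CH:6]C(N)=O`, C6 carries one hydrogen and the primary amide group, whose carbonyl carbon is bonded directly to C6. C8 is a methylene end with two hydrogens and no other group. The amide carbon bears a doubly bonded oxygen and an amino group. In the peracid `[O:2]=[C:7]([O:1][OH:4])C(F)(F)F`, the atoms run in a chain from C7 through O1 and O4 to H4. C7 bears the trifluoromethyl group and the doubly bonded O2, O1 links C7 to O4, and O4 has H4 as its only other neighbour.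

O4 is the atom that passes to the alkene. C8-O4 forms and C6-O4 forms, so O4 ends up bonded to both alkene carbons, and C8-C6 drops to a single bond. In the epoxide `NC(=O)[C@H:6]1[CH2:8][O:4]1`, C6, C8 and O4 make a three-membered ring, with the amide group still on C6 and two hydrogens on C8. C6 is drawn there with a defined configuration. O4-O1 breaks, and O4-H4 breaks in the same step. H4 passes to O2, where H4-O2 forms. C7-O2 drops to a single bond and O1-C7 rises to a double bond. C7 thus keeps both its oxygens and its trifluoromethyl group, but the two oxygens trade roles: in the acid `[O:1]=[C:7]([OH:2])C(F)(F)F`, O2 carries the former H4 and O1 is the carbonyl oxygen.

In all, three bonds form, two break, and three change only in order. Neither the amide group nor the trifluoromethyl group has a bond on that list of changes. In the transition state of this step, the amide carbonyl group is s-trans to the reacting C8-C6 double bond.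

Counted from the complex of the two partners, the energies are electronic, at B3LYP-D3(BJ)/def2-SVP in the gas phase; how far a bond has come is measured by the share made of its change in Wiberg bond order from end to end of the path. The barrier comes to 15.7 kcal/mol, the reaction energy to -61.4 kcal/mol. At the saddle point C8-O4 measures 2.00 Å (bond order 0.34), C6-O4 measures 2.24 Å (bond order 0.24), H4-O2 measures 1.70 Å (bond order 0.13), O4-H4 measures 1.01 Å (bond order 0.73) and O4-O1 measures 1.82 Å (bond order 0.53). On the mean the several forming and breaking bonds have come 25% of their way at the saddle point; the 120 steps of its class computed alike show a median of 28%, eight of ten between 23% and 32%: this step lies inside that span. Up to a reaction energy of -52.6 kcal/mol, their median, these steps make up the more downhill half, with saddle points at a median of 27%; the other half at 29%: in this class the bonds have come less far at the saddle points of the more downhill steps; this step is of the more downhill half. Beside two other classes computed alike, from the most downhill on, each with its median reaction energy and the median of how far the bonds have come at its saddle points: this step's class, 120 steps: -52.6 kcal/mol, 28%; a transfer of two hydrogens from formic acid to an imine, drawn as one step, 37 steps: -17.3 kcal/mol, 50%; an electrocyclic ring opening of a cyclobutenone to a vinylketene, 632 steps: -1.5 kcal/mol, 59%. Within 5 points of the median of this step's class: there lie eight of ten or more of its steps, and so much a next step of the class has to allow for; less far the more downhill that next step is.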